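In `C=C/[CH:5]=[N+:9](\C)[CH2-:1].CO[CH:2]=[CH2:4]>>C=C[C@@H:5]1[N:9](C)[CH2:1][CH2:4][C@H:2]1OC`, a vinyl group and one hydrogen sit on C5, which is doubly bonded to N9. N9 carries a methyl group and the formal positive charge. Beside it lies C1, a methylene end with the formal negative charge. On the alkene, a methoxy group and one hydrogen sit on C2, and C4 at the other end of the double bond is a methylene end.

The step drawn here, read from left to right, is a 1,3-dipolar cycloaddition of an azomethine ylide to an alkene.

Which ends meet? The ylide offers C5 and C1, and the alkene offers C2 and C4. C5 meets C2, and C1 meets C4: C5-C2 and C1-C4 are the new bonds.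

Which drawn double bonds are lost? C5-N9 drops to a single bond, and C2-C4 drops to a single bond.

What is new in the product? `C=C[C@H:5]1[C@H:2](OC)[CH2:4][CH2:1][N:9]1C` holds a five-membered ring closed through a neutral N9. C5 now bears the vinyl group, C2 the methoxy group, and both are stereocentres as drawn.

One level throughout, B3LYP-D3(BJ)/def2-SVP, gas phase, geometries and harmonic frequencies included; in this class two molecules meet at the saddle point; each barrier is taken from the separated molecules.

Zero-point energy is what a molecule's vibrations keep at absolute zero; a barrier takes in its change from starting point to saddle point.

This step's correction, +1.5 kcal/mol, is the barrier with zero-point energy, 3.6 kcal/mol, less the electronic barrier, 2.1 kcal/mol.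

Four in five corrections among 170 counted steps of this class fall between +1.1 kcal/mol and +1.9 kcal/mol; the median is +1.5 kcal/mol; the step told here lies inside that range.

For a further step of the class: its electronic barrier plus 1.5 kcal/mol, margin 0.4 kcal/mol: enough in at least four of five counted steps.

For this step the sum is 3.6 kcal/mol, the computed barrier 3.6 kcal/mol: a gap of 0.0 kcal/mol, inside the margin.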